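The ring of atoms in which the bonds change can be read off the reaction as drawn: `COC(=O)[C:7]#[N+:3][N-:8]C.CCC[C:6]#[N:9]>>CCC[c:6]1[n:8](C)[n:3][c:7](C(=O)OC)[n:9]1`. As drawn, from left to right, this step is a 1,3-dipolar cycloaddition of a nitrile imine to a nitrile.

At the saddle point the five reacting atoms C7, N3, N8, C6 and N9 form that ring. Three of them come from `C[N-][N+]#CC(=O)OC` and two from `CCCC#N`.

The first partner is an open chain. Its central atom, N3, carries a formal positive charge and is drawn with a triple bond to C7. N8 carries a formal negative charge and is joined to N3 by a single bond. Each end of this three-atom unit bears a group: C7 is bonded to the carbonyl carbon of a methyl ester group, and N8 bears a methyl group. N3 bears no group of its own.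

The second partner is butyronitrile. Its C6 and N9 are joined by a triple bond, C6 bears a propyl chain, and N9 is a terminal nitrogen with no group on it.

Two new bonds are drawn between the partners. C7-N9 forms between the carbon that bears the ester group and the nitrile nitrogen. N8-C6 forms between the nitrogen that bears the methyl group and the carbon that bears the propyl chain. No atom or group leaves: every atom of both partners is found again in the product, `CCCc1nc(C(=O)OC)nn1C`.

This product is neutral and contains a five-membered ring of two carbon and three nitrogen atoms. Going round the ring, the atoms stand in the order C6, N8, N3, C7, N9. C7-N3 and N9-C6, drawn as triple bonds in the partners, are now ring bonds, and N3-N8 is a ring bond as well.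

The groups of the partners keep their places on the ring. The propyl chain stands on C6, the methyl group on N8 and the ester group on C7, while N3 and N9 carry no group. The propyl chain and the methyl group therefore stand on neighbouring ring atoms, and N9 lies between the two ring carbons.

At B3LYP-D3(BJ)/def2-SVP in the gas phase: electronic energies, counted from the complex of the two partners; a bond's progress is the share made of its change in Wiberg bond order between the path's two ends. The step has a barrier of 15.4 kcal/mol and a reaction energy of -70.8 kcal/mol. At the saddle point C7-N9 measures 2.06 Å (bond order 0.28) and N8-C6 measures 2.51 Å (bond order 0.13). 16%: so far, on the mean, the two forming bonds have come at the saddle point; over 47 steps of the class, computed alike, the median is 17%, and the middle eight tenths run from 15% to 18%: this step lies at the lower edge of that span, within a point of its end. Of these steps the half with a reaction energy of -78.0 kcal/mol or under has its saddle points at a median of 17%, the other half at 17%: within a point of each other: in this class the two halves do not part; this step is of the less downhill half. Its class beside two others computed alike, in the order of their median reaction energies; each gives that median and the median of how far the bonds have come at the saddle points: this step's class, 47 steps: -78.0 kcal/mol, 17%; a [3,3]-sigmatropic rearrangement of an allylic imidate to an amide (the Overman type), 97 steps: -19.2 kcal/mol, 45%; a 1,3-shift of a silyl group from carbon to oxygen, 136 steps: -7.9 kcal/mol, 54%. A next step of this step's class has 2 points to allow for around the class's median: eight of ten or more of its steps keep within that.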